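The drawn structures come first: `[CH:7](=[CH:4]\c1cc(c(co1)O)=O)/C(OC(C)C)=O.[CH:9]1C[CH:8]=[CH:5][CH:3]=1.N(c1c(Nc2ccccc2)c(c1=O)=O)c1ccccc1>>c1([C@H:4]2[C@H:7](C(OC(C)C)=O)[C@H:9]3[CH:3]=[CH:5][C@@H:8]2C3)cc(c(co1)O)=O.c1cccc(c1)Nc1c(c(c1Nc1ccccc1)=O)=O`. I take the left side piece by piece. The substrate has a double bond between C7 and C4. C7 carries the ester group. C4 carries a ring. That ring has six atoms, one of them oxygen, with a carbonyl group and a hydroxyl group on it. The cyclopentadiene has double bonds at C8-C5 and C3-C9. The diphenylsquaramide stands on both sides, drawn the same.

What must change? I commit to the drawing. C4-C8 forms. C7-C9 forms. C7-C4 becomes a single bond. C8-C5 turns into a single bond. C3-C9 turns into a single bond. C5-C3 becomes a double bond.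

Read left to right, the step is a Diels-Alder reaction of an unsaturated carbonyl compound with a squaramide beside it.

Now I set out the forecast. The forecaster was shown the drawings, the changing bonds, the method and what was asked, but no number. The forecaster reasoned that the diphenylsquaramide would bind the pyranone carbonyl oxygen. It thought this binding would make the pyranone the stronger acceptor. It reasoned that conjugation from the ring carbonyl would place the largest electrophilic character on C7. The ester group was thought to pull the other way on C4, but the forecaster judged that pull the weaker. The forecaster expected C9 to bond to C7 ahead of C8 bonding to C4. It also expected the ring on C4 to delay bond formation there. The forecaster concluded that C7-C9 would be the shorter of the two new bonds at the transition state and C4-C8 the longer. For the barrier, the forecaster reasoned from a simple acrylate with this diene. It expected the second acceptor and the binding at the ring to lower that barrier. It also expected a small penalty for an alkene substituted at both carbons.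

I turn to the calculation.

The origin of both geometries and energies is a neural network potential, OrbMol v2. The potential was trained to match ωB97M-V/def2-TZVPD. A small network trained on similar steps at the potential's target DFT level corrected both geometries and energies. Barriers count from the starting minimum, as gas-phase electronic energy; in that minimum the molecules lie together as one complex.

How high is the step? I find an 18.0 kcal/mol barrier. The blind forecast of 14.0 kcal/mol for the barrier lay 4.0 kcal/mol too low. The step as a whole has an energy of reaction of -20.5 kcal/mol from start to end of the path, the products lying together as one complex. The barrier counts from a single arrangement and conformer of the partners, and a lower one is not ruled out.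

Next I look at the bonds inside the reacting partners. GFN2-xTB gave the bond orders, of Wiberg's kind. The saddle point has C7-C4 with a bond order of 1.41 at the transition state and C8-C5 with a bond order of 1.42. It also has C5-C3 with a bond order of 1.42 and C3-C9 with a bond order of 1.45. The new bonds appear there as C4-C8 with a bond order of 0.34 and C7-C9 with a bond order of 0.30.

Now the distances. The product side shows a C4-C8 distance of 1.57 Å at the path's product end and a C7-C9 distance of 1.57 Å at the path's product end. I go to the saddle point and take one bond at a time. The computed structure has C4-C8 at 2.15 Å in the transition structure. The guess of 2.42 Å for C4-C8 lay 0.27 Å too long. The other new bond comes next, with C7-C9 measuring 2.24 Å at the saddle point. The guess of 2.10 Å for C7-C9 proved 0.14 Å too short. Not drawn is a hydrogen bond at all three points, from a hydrogen on nitrogen of the diphenylsquaramide to a carbonyl oxygen (two bonds from C7). That oxygen is the ester's, so the guess of binding at the pyranone carbonyl oxygen did not hold in this arrangement.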